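The frontier orbital energies of the two molecules open this case, and partner A is `[CH2:9]=[N+:8]([O-:4])CC`, which bears O4, N8 and C9, and partner B is `CCN(C)[C:1]#[N:2]`, which bears C1 and N2. Partner A has the HOMO of partner A at -6.1 eV at B3LYP-D3(BJ)/def2-SVP and the LUMO of partner A at -0.7 eV at B3LYP-D3(BJ)/def2-SVP. Partner B has the HOMO of partner B at -6.6 eV at B3LYP-D3(BJ)/def2-SVP and the LUMO of partner B at 1.0 eV at B3LYP-D3(BJ)/def2-SVP. Which pairing of a filled with an empty orbital has the narrower gap? The gap from the HOMO of partner B to the LUMO of partner A at B3LYP-D3(BJ)/def2-SVP, 5.9 eV, is smaller than the gap from the HOMO of partner A to the LUMO of partner B at B3LYP-D3(BJ)/def2-SVP, 7.1 eV. What these orbitals have to bring about stands in the drawn reaction, with labels on the reacting atoms: `CC[N+:8](=[CH2:9])[O-:4].CCN(C)[C:1]#[N:2]>>CCN(C)[C:1]1=[N:2][CH2:9][N:8](CC)[O:4]1`.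

The step drawn here, read from left to right, is a 1,3-dipolar cycloaddition of a nitrone to a nitrile.

In partner A, C9 is the methylene end, N8 carries an ethyl group and the formal positive charge, and O4 carries the formal negative charge. In partner B, C1 bears a nitrogen with an ethyl and a methyl group, and N2 is the terminal atom of the cyano group. Two bonds form, C9-N2 and O4-C1, and a ring of five atoms closes through C1, N2, C9, N8 and O4. C9-N8 drops to a single bond, and N2-C1, drawn triple in partner B, is drawn double in the product. Do the two new bonds grow at one pace, or does one of them run ahead? Where between the two ends of the path does the transition state lie?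

The reacting atoms form a ring of five atoms in the optimised saddle structure, with C9-N2 at 2.06 Å and O4-C1 at 1.98 Å at the transition state. The finished ring has C9-N2 at 1.45 Å at the product end of the path and O4-C1 at 1.37 Å. The bond orders are of Wiberg's kind, in the IAO basis and the charges are IAO charges, at B3LYP-D3(BJ)/def2-SVP. How far has each new bond come? C9-N2 has covered 36% of the way to its product bond order at the transition state, and O4-C1 has covered 35% of the way to its product bond order. At the transition state, C9-N2 and O4-C1 are about equally far along, with a synchronicity of 0.98 at the transition state. Along the path C9-N2 and O4-C1 change together, and the path has a single stage. Among the bonds already present in the reactants, the calculation has C9-N8 with a bond order of 1.43 at the transition state, N2-C1 with a bond order of 2.30 and N8-O4 with a bond order of 1.14. The transition state is early.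

How high is the climb to this point? Energies are given in free energy (harmonic, 1 M) at ωB97M-V/def2-TZVP//B3LYP-D3(BJ)/def2-SVP in the gas phase, unless something else is named, and a barrier is counted from the separated molecules. The calculation gives a barrier in free energy (harmonic, 1 M) above the separated molecules at ωB97M-V/def2-TZVP//B3LYP-D3(BJ)/def2-SVP in the gas phase that comes to 23.1 kcal/mol.

What does it cost to bend each partner into shape? The electronic distortion energy of partner B at B3LYP-D3(BJ)/def2-SVP in the gas phase, 10.8 kcal/mol, is smaller than that of partner A, 16.0 kcal/mol. Against these costs stands an electronic interaction energy of -21.0 kcal/mol between the two distorted partners at the transition state at B3LYP-D3(BJ)/def2-SVP in the gas phase. The 16.0 kcal/mol of electronic energy to distort partner A, the 10.8 kcal/mol of electronic energy to distort partner B and the electronic interaction energy of -21.0 kcal/mol between them add up to the barrier of 5.8 kcal/mol in electronic energy above the separated molecules at B3LYP-D3(BJ)/def2-SVP in the gas phase.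

Where does the step end? The closed ring stands at a reaction energy of -22.2 kcal/mol in free energy (harmonic, 1 M) between the separate, relaxed molecules of the two sides at ωB97M-V/def2-TZVP//B3LYP-D3(BJ)/def2-SVP in the gas phase.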